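The bonds to be made and broken are named by the atom labels of this drawing: `CCOC[CH2:3][C:8](=O)[CH:9]=[N+:7]=[N-:6]>>CCOC[CH2:3][CH:9]=[C:8]=O.[N:7]#[N:6]`. As drawn, from left to right, this step is a Wolff rearrangement. On the left stands one molecule, `CCOC[CH2:3][C:8](=O)[CH:9]=[N+:7]=[N-:6]`, a diazo ketone. C8 is its carbonyl carbon, bonded to the oxygen, to C3 and to C9. C3 is a methylene carbon, joined through another methylene carbon to an ether oxygen that bears an ethyl group. C9 bears one hydrogen and the diazo group: N7 is bonded to C9 and has the formal positive charge, and N6 is the end nitrogen with the formal negative charge. On the right stand two molecules. `CCOC[CH2:3][CH:9]=[C:8]=O` is a ketene, in which C9 bears one hydrogen and C3, and C8 is bonded to C9 and the oxygen alone. `[N:7]#[N:6]` is molecular nitrogen, built from N7 and N6, with neither atom charged. C3-C9 forms, and C3-C8 breaks: C3 passes from C8 to C9. C9-N7 breaks, and that parts N7 and N6 from the carbon chain. C8-C9 rises to a double bond, and N7-N6 rises to a triple bond. All energies are electronic energies in the gas phase; reaction energies are differences between the separate, relaxed molecules of the two sides; only the level of the energy changes: the geometries are those of B3LYP-D3(BJ)/def2-SVP. This step's reaction energy is -31.6 kcal/mol at M06-2X/def2-TZVP and -33.1 kcal/mol at ωB97M-V/def2-TZVP; that is a shift of -1.5 kcal/mol. Over 110 counted steps of this class, the median shift is -1.4 kcal/mol, with eight of ten between -1.6 kcal/mol and -1.2 kcal/mol; this step is among those counted and lies inside that span. For a further step in this class, the reaction energy at ωB97M-V/def2-TZVP is estimated as the one at M06-2X/def2-TZVP less 1.4 kcal/mol; the margin is 0.2 kcal/mol, that span's farthest reach from its median; such a margin covers the move from one level to the other and says nothing of the error left at the second. Applied to this step, the rule turns -31.6 kcal/mol into -33.0 kcal/mol (less 1.4 kcal/mol), where ωB97M-V/def2-TZVP gives -33.1 kcal/mol, 0.1 kcal/mol away, inside the margin.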